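In `C1CC1/[CH:6]=[S+:8]/[O-:2].COC(=O)[C:5]#[C:1]C(F)(F)F>>COC(=O)[C:5]1=[C:1](C(F)(F)F)[O:2][S:8][C@H:6]1C1CC1`, one hydrogen and a cyclopropyl group sit on C6, the carbon end of the sulfine, while C1 of the alkyne carries a trifluoromethyl group and C5 carries a methyl ester group. As drawn, from left to right, this step is a 1,3-dipolar cycloaddition of a sulfine (a thiocarbonyl oxide) to an alkyne.

The sulfine contains a chain of three atoms: C6, S8 and O2. C6 is doubly bonded to S8 and S8 is singly bonded to O2; S8 bears a formal positive charge and O2 a formal negative charge. The cyclopropyl group, a ring of three carbons, is attached to C6 through one of its ring carbons and is drawn unchanged on both sides of the arrow. The second partner has a triple bond between C5 and C1, and neither of these carbons bears hydrogen. The two ends of the sulfine chain bond to the two alkyne carbons. C6-C5 forms, joining the carbon that bears the cyclopropyl group to the carbon that bears the ester group. O2-C1 forms, joining the oxygen to the carbon that bears the trifluoromethyl group. C6-S8 drops to a single bond, and C5-C1 drops to a double bond. O2-S8 is drawn as a single bond on both sides of the arrow. New in the product is a five-membered ring of C5, C1, O2, S8 and C6, neutral at every atom as drawn. C1 now bears O2 and the trifluoromethyl group, and C6 bears hydrogen, the cyclopropyl group, S8 and C5, as a stereocentre with one configuration drawn.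

Counted from the complex of the two partners: electronic energies, gas phase, geometries from B3LYP-D3(BJ)/def2-SVP throughout. Counted from the separated molecules this step's barrier at B3LYP-D3(BJ)/def2-SVP is 1.4 kcal/mol: the two first bind to a complex 8.3 kcal/mol below them, and it is from that complex that the climb to the saddle point starts; so the barriers here count from it. Keep basis-set superposition in mind: with a double-zeta basis, partners that sit close use each other's basis functions, so the complex and the saddle point both come out a few kcal/mol too low relative to the separated molecules. This step's barrier is 9.7 kcal/mol at B3LYP-D3(BJ)/def2-SVP and 14.8 kcal/mol at B3LYP-D3(BJ)/def2-TZVP: it moves by +5.1 kcal/mol. Among the 613 steps of its class computed alike the median move is +5.1 kcal/mol; between +3.9 kcal/mol and +6.0 kcal/mol lie eight of ten: this step lies inside that span. In eight of ten or more of these steps the class's median, added to the barrier at B3LYP-D3(BJ)/def2-SVP, gave the barrier at B3LYP-D3(BJ)/def2-TZVP to within 1.2 kcal/mol: on a next step of the class computed alike allow for that much. On this step itself 9.7 kcal/mol with the median added gives 14.8 kcal/mol, 0.0 kcal/mol from the 14.8 kcal/mol at B3LYP-D3(BJ)/def2-TZVP: within that allowance; taken as it is, the barrier at B3LYP-D3(BJ)/def2-SVP misses that at B3LYP-D3(BJ)/def2-TZVP by 5.1 kcal/mol; this step is one of the 613 steps counted.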